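How far along its path does the saddle point of this step lie, and where does that stand among steps of the same kind?

Let us begin at the reactant end of the path, before any bond has started to change, and write out the whole change as drawn: `O=[N+]([O-])[C@@H]1[C@H](C2CC2)[C@@H:9]2[CH:1]=[CH:3][C@H:5]1[C:8](=O)[O:7]2>>O=[C:8]=[O:7].O=[N+]([O-])[C@@H]1[C@H](C2CC2)[CH:9]=[CH:1][CH:3]=[CH:5]1`.

As drawn, from left to right, this step is a retro-Diels-Alder loss of carbon dioxide from the bicyclic adduct of a 2-pyrone and an alkene.

Now take the reactant on its own, `O=[N+]([O-])[C@@H]1[C@H](C2CC2)[C@@H:9]2[CH:1]=[CH:3][C@H:5]1[C:8](=O)[O:7]2`, and go through its atoms. C9 and C5 are the two bridgehead carbons, and each carries one hydrogen. Three bridges of two atoms each run between them. The first is the alkene bridge: C1 is attached to C9, C3 is attached to C5, and C1 and C3 share the double bond. The second is the cyclic ester bridge: O7 is attached to C9, C8 is attached to C5, and C8 also carries the carbonyl oxygen. The third bridge consists of two saturated carbons that carry no label. The one joined to C5 bears the nitro group and a hydrogen, and the one joined to C9 bears the cyclopropyl group and a hydrogen. The nitro group therefore stands next to C5 and the cyclopropyl group next to C9, and neither sits on a reacting atom itself.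

Now read across the arrow. Two bonds break, and they are the two links between the ester bridge and the rest of the molecule: C5-C8 breaks, and C9-O7 breaks. No new bond joins atoms that were separate in the reactant. O7 and C8, with the carbonyl oxygen, leave as carbon dioxide, `O=[C:8]=[O:7]`, and O7-C8 rises to a double bond. In the remaining ring, C3-C1 drops to a single bond, C5-C3 rises to a double bond, and C1-C9 rises to a double bond. The second product is `O=[N+]([O-])[C@H]1C=CC=C[C@H]1C1CC1`, a cyclohexadiene. The product keeps a six-membered carbon ring, and its two saturated neighbouring carbons still hold the nitro group and the cyclopropyl group.

Counted from the minimum at the reactant end of the path, the energies are electronic, at B3LYP-D3(BJ)/def2-SVP in the gas phase; how far a bond has come is measured by the share made of its change in Wiberg bond order from end to end of the path.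

30.7 kcal/mol up to the saddle point, -8.6 kcal/mol from end to end of the path.

The saddle point has C5-C8 at 1.79 Å (bond order 0.59) and C9-O7 at 2.21 Å (bond order 0.25).

The 246 steps of its class, computed alike, have a median of 54% for how far the two breaking bonds have come at the saddle point, and eight of ten lie between 53% and 55%; here it is 54% on the mean: this step lies at that median.

These steps split at their median reaction energy, -9.5 kcal/mol: the more downhill half has its saddle points at a median of 54%, the other half at 54%: within a point of each other: in this class the two halves do not part; this step is of the less downhill half.

Beside two other classes computed alike, from the most downhill on, each with its median reaction energy and the median of how far the bonds have come at its saddle points: 127 steps of the kind a 1,2-shift of hydrogen in a singlet carbene: -55.2 kcal/mol, 48%; this step's own class, 246 steps: -9.5 kcal/mol, 54%; 167 steps of the kind a [2+2] cycloreversion of a beta-lactone to a ketene and a carbonyl compound: +25.3 kcal/mol, 62%.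

Of every 100 steps of this step's class 0 have the bond in C5-C8's place further along at the saddle point, 100 the one in C9-O7's place, and in 0 the two are level or no call can be made; in this step C9-O7 is the further along.

Eight of ten or more of the steps of this step's class keep within one point of its median; allow for as much on a next step of the class.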